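For the reaction `CC(=O)[CH:5]=[N+:9]=[N-:2].CC/[CH:6]=[CH:3]/C>>CC[C@H:6]1[N:2]=[N:9][C@H:5](C(C)=O)[C@@H:3]1C`, which bonds change between which atoms, and what is its barrier?

The ring of atoms in which the bonds change has five members at the saddle point: C5, N9, N2, C6 and C3, read round the ring. As drawn, from left to right, this step is a 1,3-dipolar cycloaddition of a diazo compound to an alkene.

The diazo compound contributes three of these atoms. C5 bears one hydrogen and an acetyl group and is double-bonded to N9. N9 carries the formal positive charge, and the terminal atom N2 carries the formal negative charge. The alkene contributes the other two atoms. It is an open chain of five carbons with a trans double bond between C6 and C3. C6 bears one hydrogen and an ethyl group, and C3 bears one hydrogen and a methyl group. The acetyl, ethyl and methyl groups lie outside the ring of reacting atoms, and their own bonds stay as drawn.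

Two bonds form, and each links the two molecules. C5-C3 is a new bond from the acetyl-bearing carbon to the methyl-bearing alkene carbon. N2-C6 is a new bond from the terminal nitrogen to the ethyl-bearing alkene carbon. C5-N9 drops to a single bond. C3-C6 drops to a single bond. N9-N2 is drawn as a double bond on both sides of the arrow. No atom leaves, and the two molecules give one product.

That product is a five-membered ring of three carbons and two adjacent nitrogens. C5, C3 and C6 each keep their hydrogen and their substituent and are drawn as stereocentres, and N2 and N9 now bear no formal charge.

Counted from the separated molecules; in this class two molecules meet at the saddle point; all at B3LYP-D3(BJ)/def2-SVP, geometries and harmonic frequencies too, as ideal gases at 298.15 K and 1 atm each. A Gibbs free energy of activation adds to the electronic barrier the changes in zero-point energy, thermal enthalpy and, times minus the temperature, entropy. A correction of +14.4 kcal/mol leads from 16.4 kcal/mol in electronic energy to 30.8 kcal/mol in free energy. By itself the entropy term is +13.6 kcal/mol: two molecules that moved freely are one unit at the saddle point, and that motion is now vibration. Over 641 counted reactions of the class: a median of +14.4 kcal/mol, +13.4 kcal/mol to +15.5 kcal/mol for four in five; here it lies inside that range. Among these reactions a correction of +14.4 kcal/mol brought the electronic barrier to the one in free energy, within a margin of 1.1 kcal/mol, in at least four cases in five. 16.4 kcal/mol plus 14.4 kcal/mol makes 30.8 kcal/mol; computed: 30.8 kcal/mol; the gap, 0.0 kcal/mol, lies inside the margin.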